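Which bonds change in the step `CC[C@H:1]1[CH2:9][CH:4]=[N:3]1>>CC/[CH:1]=[N:3]\[CH:4]=[CH2:9]`, and how high is its barrier?

The reactant `CC[C@H:1]1[CH2:9][CH:4]=[N:3]1` is a four-membered ring of three carbons and one nitrogen. C1 carries the ethyl group and one hydrogen and is the stereocentre of the ring; it is bonded to N3 on one side and to the methylene carbon C9 on the other. C9 bears two hydrogens and nothing else. C4 carries one hydrogen and is joined to C9 by a single bond and to N3 by the one double bond of the ring. N3 bears neither hydrogen nor substituent and links C1 to C4. The ethyl group is therefore the only substituent on the ring, and the atoms next to its carbon C1 are N3 and C9.

The product `[CH2:9]=[CH:4]/[N:3]=[CH:1]\CC` has no ring. It is an open chain that runs from the ethyl group through C1, N3 and C4 to C9, which is now a terminal methylene. Going through the two drawings bond by bond gives the change. C9-C1 breaks, and this one cut opens the ring. The other three ring bonds stay in the chain, each with a new order. C9-C4 rises to a double bond. N3-C1 rises to a double bond. C4-N3 drops to a single bond. The reactant thus has one double bond and the product has two, and they lie on either side of the nitrogen-carbon single bond of the chain. C1 ends as a double-bond carbon with the ethyl group and one hydrogen, so the stereocentre is lost. No atom joins or leaves, every hydrogen stays on the carbon that bore it, and neither structure bears a formal charge. What remains is the height of the barrier to this ring opening.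

Energies are electronic, at B3LYP-D3(BJ)/def2-SVP; the barrier is counted from the minimum at the reactant end of the path; each number in a solvent rests on single points at the gas-phase geometries and is set against the gas phase; 0.5 kcal/mol or less counts as about the same. For this ring opening the calculation gives a barrier of 36.7 kcal/mol in the gas phase. For acetonitrile, the conductor-like model raises the barrier by 0.5 kcal/mol; SMD raises it by 1.3 kcal/mol: the first counts as about the same as in the gas phase. For toluene, the conductor-like model raises the barrier by 0.3 kcal/mol; SMD raises it by 1.0 kcal/mol: the first counts as about the same as in the gas phase. In the conductor-like model the barrier comes out about the same in acetonitrile and in toluene: 0.2 kcal/mol apart. The charges are IAO charges. The labelled atoms are C1, N3, C4 and C9 of the drawn reactant: C9-C1 breaks, C9-C4 rises to a double bond, N3-C1 rises to a double bond and C4-N3 drops to a single bond. At the transition state the labelled atoms bear 0.12 e more charge, signs aside, than at the reactant end of the path. Of every 100 steps computed alike whose labelled atoms bear over 0.10 e more charge, signs aside, at the transition state, acetonitrile in the conductor-like model lowers the barrier in 64, leaves it about the same in 20 and raises it in 16: this step is one of the 20 with about the same barrier; in SMD acetonitrile raises this step's barrier.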